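What is the barrier of this step, when several different numbers can be quoted for one and the same saddle point?

Begin with the reaction as drawn: `[CH:4]#[N+:3][NH-:1].COC(=O)OC[C:8]#[CH:6]>>COC(=O)OC[c:8]1[cH:4][n:3][nH:1][cH:6]1`. In the nitrile imine, C4 carries one hydrogen and a triple bond to N3, N3 bears the formal positive charge, and N1 bears the formal negative charge and one hydrogen. In the alkyne, C6 is the end carbon with its hydrogen, and C8 carries the methylene group that links to the carbonate. As drawn, from left to right, this step is a 1,3-dipolar cycloaddition of a nitrile imine to an alkyne. Two bonds form, C4-C8 and N1-C6. The product holds a ring of five atoms, with the methylene group on C8.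

What might one say from these structures alone? The forecaster reasoned that the dipole was high in energy and reactive. It expected modest distortion on the way to a bent geometry and a low intrinsic barrier. The forecaster reasoned that the larger frontier coefficients sat on C4 and C6. It judged the pairing drawn here to be the less favoured orientation, and it expected this pairing and the substituent to push the barrier up somewhat. The forecaster reasoned that trading pi bonds and an unstable dipole for new ring bonds would make the step strongly exothermic.

Now for a figure, with its convention stated: unless something else is named, an energy here is an electronic energy at ωB97M-V/def2-TZVP on geometries from B3LYP-D3(BJ)/def2-SVP in the gas phase and a barrier is counted from the separated molecules. The calculation gives this saddle point a 7.7 kcal/mol barrier at ωB97M-V/def2-TZVP//B3LYP-D3(BJ)/def2-SVP in the gas phase, in electronic energy, above the separated molecules. On the height of the saddle point, the blind forecast of 11.0 kcal/mol for the barrier in electronic energy above the separated molecules at ωB97M-V/def2-TZVP//B3LYP-D3(BJ)/def2-SVP in the gas phase was 3.3 kcal/mol too high.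

Where else can the count begin? The two partners also form a complex, and that zero yields a 13.9 kcal/mol barrier at ωB97M-V/def2-TZVP//B3LYP-D3(BJ)/def2-SVP in the gas phase, in electronic energy, above the complex of the two partners. Counted from the complex of the two partners the barrier in electronic energy at B3LYP-D3(BJ)/def2-SVP in the gas phase is 8.8 kcal/mol higher than counted from the separated molecules. One caution: in a basis of this size each partner borrows the other's basis functions once the two are close, which lowers the complex and the transition state by a few kcal/mol against the separated molecules (basis-set superposition).

Now take the structures as they stand and change only the method. Keeping the structures of the saddle point and of the minima on both sides as B3LYP-D3(BJ)/def2-SVP gave them, the barrier in electronic energy above the separated molecules in the gas phase is 4.8 kcal/mol at B3LYP-D3(BJ)/def2-SVP, 8.2 kcal/mol at B3LYP/6-31G(d), 5.8 kcal/mol at PBE0-D3(BJ)/def2-TZVP and 7.7 kcal/mol at ωB97M-V/def2-TZVP. Each method can also be set against the one that made the geometries. From B3LYP-D3(BJ)/def2-SVP to B3LYP/6-31G(d)//B3LYP-D3(BJ)/def2-SVP the barrier, counted from the separated molecules, rises by 3.4 kcal/mol; both barriers are in electronic energy in the gas phase. Next to it stands the other comparison: from B3LYP-D3(BJ)/def2-SVP to PBE0-D3(BJ)/def2-TZVP//B3LYP-D3(BJ)/def2-SVP the barrier, counted from the separated molecules, moves by 1.0 kcal/mol: the two values count as about the same; both barriers are in electronic energy in the gas phase.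

Where does the step lead? The path ends with a -107.6 kcal/mol reaction energy at ωB97M-V/def2-TZVP//B3LYP-D3(BJ)/def2-SVP in the gas phase, in electronic energy, between the minima at the two ends of the path. The geometry's own method gives a -104.3 kcal/mol reaction energy at B3LYP-D3(BJ)/def2-SVP in the gas phase, in electronic energy, between the minima at the two ends of the path. The relaxed molecules show a -114.5 kcal/mol reaction energy at ωB97M-V/def2-TZVP//B3LYP-D3(BJ)/def2-SVP in the gas phase, in electronic energy, between the separate, relaxed molecules of the two sides. The blind forecast of -77.0 kcal/mol for the reaction energy in electronic energy between the separate, relaxed molecules of the two sides at ωB97M-V/def2-TZVP//B3LYP-D3(BJ)/def2-SVP in the gas phase was 37.5 kcal/mol too high.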